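Reaction for these notes: `COC(=O)C[C:7]#[N+:3][CH-:2][C:4](OC)=[O:8]>>COC(=O)C[c:7]1[o:8][c:4](OC)[cH:2][n:3]1`.

The step drawn here, read from left to right, is a ring closure of a C-acyl nitrile ylide to an oxazole.

The bond to make is C7-O8. Nothing in the drawing breaks outright: C7-N3 goes from triple to double, C4-O8 drops to a single bond, and C2-C4 rises to a double bond. The reactant is one open chain. C7 is a carbon of the triple bond, and it carries a methylene group that leads on to a methyl ester. N3 is the other end of that triple bond and bears the formal plus charge. Its neighbour C2 has one hydrogen and the formal minus charge. C2 is joined to C4, the carbon of a second ester group, which holds a methoxy group and the carbonyl oxygen O8. The chain runs C7, N3, C2, C4, O8, and the step joins its two ends. The product has a new five-membered ring with one oxygen and one nitrogen in it, and it carries no formal charges. C7 now bears O8, N3 and the methylene group; C4 is a ring carbon bearing O8 and the methoxy group.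

In the steps of this class one molecule passes through the saddle point; either barrier is a height above the reactant at its lowest located minimum; energies, harmonic frequencies and geometries are from B3LYP-D3(BJ)/def2-SVP, the gas ideal, 1 atm, 298.15 K. A Gibbs free energy of activation adds to the electronic barrier the changes in zero-point energy, thermal enthalpy and, times minus the temperature, entropy. +0.2 kcal/mol: that is the correction of this step, whose barrier is 7.9 kcal/mol in electronic energy and 8.1 kcal/mol in free energy. +1.1 kcal/mol is the entropy term by itself: translation and nearly all rotation of the single molecule carry through to the saddle point unchanged. 54 steps counted for the class: a median correction of +0.9 kcal/mol, four in five between 0.0 kcal/mol and +1.6 kcal/mol; this step's correction lies inside that range. An estimate for a further step of the class: its electronic barrier and 0.9 kcal/mol on top, give or take 0.9 kcal/mol; at least four counted steps in five bear that out. On this step the rule predicts 8.8 kcal/mol, the calculation finds 8.1 kcal/mol, 0.7 kcal/mol away, inside the margin.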